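Student: Which bonds have to be made and broken in `C=[N:5][C:2](=O)[O:7][CH3:1]>>C=[N:5][CH3:1].O=[C:2]=[O:7]`, going by the atoms C1, C2, N5 and O7, and what barrier does the step have?

Tutor: Sorted by what happens to the bonds, this step stands with steps that start from one molecule, from two public data sets, recomputed alike, in which likewise a carbon-nitrogen bond forms, a carbon-nitrogen bond breaks, a carbon-oxygen bond breaks and a carbon-oxygen single bond becomes a double bond. The sorting looks at the changing bonds and at which of them share an atom, at nothing beyond in the molecule; the members hold up to 10 non-hydrogen atoms.

Let us take the bonds by their labels. C1-N5 forms, C1-O7 breaks and C2-N5 breaks, while C2-O7 rises to a double bond. The reactant is one open-chain molecule with no formal charge as drawn. N5 carries a methylene group through a double bond and has a single bond to C2. C2 is a carbonyl carbon, and its three neighbours are its doubly bonded oxygen, N5 and O7. O7 links C2 to C1, the carbon of a methyl group. C1 carries three hydrogens, and O7 is its one other neighbour. N5 and O7 both stand on C2, so the methyl group passes between two neighbours of the same carbon. At the transition state C1, N5, C2 and O7 form a ring of four atoms. The products are two separate molecules: N5 now bears the methyl group in place of C2, and C2 now bears two doubly bonded oxygens, one of them O7, as carbon dioxide.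

Electronic energies in the gas phase, barriers from the minimum at the reactant end of the path; both levels on geometries from B3LYP-D3(BJ)/def2-SVP. At B3LYP-D3(BJ)/def2-SVP this step's barrier is 58.7 kcal/mol, at ωB97M-V/def2-TZVP 61.2 kcal/mol: a move by +2.5 kcal/mol. Its class, 128 steps computed alike, has a median of +1.0 kcal/mol for that change, with eight of ten from -1.4 kcal/mol to +4.9 kcal/mol: this step lies inside that span. A median move of +1.0 kcal/mol is less than the scatter around it: the allowance counts for more than the median; for a next step computed alike expect the barrier at ωB97M-V/def2-TZVP within 3.9 kcal/mol of its barrier at B3LYP-D3(BJ)/def2-SVP plus the class's median: it held in eight of ten or more of these steps. This step itself: 58.7 kcal/mol at B3LYP-D3(BJ)/def2-SVP against 61.2 kcal/mol at ωB97M-V/def2-TZVP, 2.5 kcal/mol apart; with the median added 59.7 kcal/mol, 1.5 kcal/mol apart: within the allowance. This step is itself among the 128 steps counted.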